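`CC[N+:7](=[CH2:4])[O-:9].CCC(=O)[C:2](C)=[CH2:6]`

As drawn, the nitrone has a methylene carbon C4 double-bonded to N7, and N7 carries an ethyl group and the negatively charged oxygen O9. In the alkene, the methylene end C6 is double-bonded to C2, and C2 carries a methyl group and a propanoyl group. The reaction as drawn is `CC[N+:7](=[CH2:4])[O-:9].CCC(=O)[C:2](C)=[CH2:6]>>CCC(=O)[C@@:2]1(C)[CH2:4][N:7](CC)[O:9][CH2:6]1`.

The step drawn here, read from left to right, is a 1,3-dipolar cycloaddition of a nitrone to an alkene.

Two bonds form, C4-C2 and O9-C6, and the product has a five-membered ring of C2, C4, N7, O9 and C6. C2 becomes a quaternary carbon. The transition state considered here is endo, with the propanoyl carbonyl group s-cis to the reacting C2-C6 double bond.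

The forecaster reasoned that the acyl group on C2 would make the alkene electron-poor and speed the reaction. The forecaster expected the adjacent methyl to twist the ketone somewhat out of conjugation, which would keep that gain modest. The forecaster reasoned that building a quaternary centre at C2 should push the barrier up. The forecaster reasoned that two new sigma bonds should make the step strongly exothermic in electronic energy, and that the quaternary carbon should trim the gain.

The first question is the height of the climb. For what follows, unless the sentence names something else, read every energy as electronic energy at ωB97M-V/def2-TZVP on geometries from B3LYP-D3(BJ)/def2-SVP in the gas phase and every barrier as measured from the separated molecules. The calculation gives the step an 8.4 kcal/mol barrier in electronic energy above the separated molecules at ωB97M-V/def2-TZVP//B3LYP-D3(BJ)/def2-SVP in the gas phase. The blind forecast of 15.0 kcal/mol for the barrier in electronic energy above the separated molecules at ωB97M-V/def2-TZVP//B3LYP-D3(BJ)/def2-SVP in the gas phase proved 6.6 kcal/mol too high.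

Zero-point energy is the vibrational energy that a molecule keeps even in its lowest vibrational state. Including it yields a 10.1 kcal/mol barrier in electronic energy with zero-point energy above the separated molecules at ωB97M-V/def2-TZVP//B3LYP-D3(BJ)/def2-SVP in the gas phase. Enthalpy yields a 9.4 kcal/mol barrier in enthalpy above the separated molecules at ωB97M-V/def2-TZVP//B3LYP-D3(BJ)/def2-SVP in the gas phase.

The next kind of energy is free energy, where the treatment of low modes and the standard state both enter. The harmonic treatment yields a 23.5 kcal/mol barrier in free energy (harmonic, 1 atm) above the separated molecules at ωB97M-V/def2-TZVP//B3LYP-D3(BJ)/def2-SVP in the gas phase. The treatment after Grimme yields a 23.8 kcal/mol barrier in free energy (low modes after Grimme, 1 atm) above the separated molecules at ωB97M-V/def2-TZVP//B3LYP-D3(BJ)/def2-SVP in the gas phase. With the other standard state, the harmonic treatment yields a 21.6 kcal/mol barrier in free energy (harmonic, 1 M) above the separated molecules at ωB97M-V/def2-TZVP//B3LYP-D3(BJ)/def2-SVP in the gas phase. The treatment after Grimme then yields a 21.9 kcal/mol barrier in free energy (low modes after Grimme, 1 M) above the separated molecules at ωB97M-V/def2-TZVP//B3LYP-D3(BJ)/def2-SVP in the gas phase.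

All of these barriers count from the separated molecules. The two partners can also form a complex, and that minimum at the reactant end of the path is a starting point of its own. Counted from it, the step has a 13.1 kcal/mol barrier in electronic energy above the complex of the two partners at ωB97M-V/def2-TZVP//B3LYP-D3(BJ)/def2-SVP in the gas phase. The corresponding free-energy count has a 15.3 kcal/mol barrier in free energy (low modes after Grimme, 1 M) above the complex of the two partners at ωB97M-V/def2-TZVP//B3LYP-D3(BJ)/def2-SVP in the gas phase. As for the gap between the two zeros, counted from the complex of the two partners the barrier in electronic energy at B3LYP-D3(BJ)/def2-SVP in the gas phase is 7.9 kcal/mol higher than counted from the separated molecules. The depth of the complex is no sharp number here: in a double-zeta basis close partners borrow each other's basis functions, and that lowers both the complex and the transition state by a few kcal/mol against the separated molecules.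

What remains is where the step leads. The path has a reaction energy that comes to -18.3 kcal/mol in electronic energy between the minima at the two ends of the path at B3LYP-D3(BJ)/def2-SVP in the gas phase. The same two minima show a reaction energy that comes to -25.5 kcal/mol in electronic energy between the minima at the two ends of the path at ωB97M-V/def2-TZVP//B3LYP-D3(BJ)/def2-SVP in the gas phase. The separate molecules show a reaction energy that comes to -30.2 kcal/mol in electronic energy between the separate, relaxed molecules of the two sides at ωB97M-V/def2-TZVP//B3LYP-D3(BJ)/def2-SVP in the gas phase. The blind forecast of -30.0 kcal/mol for the reaction energy in electronic energy between the separate, relaxed molecules of the two sides at ωB97M-V/def2-TZVP//B3LYP-D3(BJ)/def2-SVP in the gas phase proved 0.2 kcal/mol too high, which counts as a hit.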